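`CC[C:2]#[N+:1][O-:3].CS[CH:9]=[CH2:5]`

One position varies here, and I fix on it: the group on C2. Eleven groups are tried there: ethyl, cyano, isopropyl, cyclopropyl, 3-fluorophenyl, vinyl, 2-fluorophenyl, trifluoromethyl, 3-chlorophenyl, 2-chlorophenyl and chloro. I need one drawing to think with, and I take the ethyl member: `CC[C:2]#[N+:1][O-:3].CS[CH:9]=[CH2:5]>>CC[C:2]1=[N:1][O:3][C@@H:9](SC)[CH2:5]1`. The labels are the same in every member, and I keep them.

What is shared? I start with the partner. It is `[CH2:5]=[CH:9]SC` every time, with the sulfur on C9 and the methylene end at C5. The other molecule, here `CC[C:2]#[N+:1][O-:3]`, holds the chain C2, N1, O3. C2 is triple-bonded to N1, N1 bears the positive charge and O3 the negative one. Now I connect the ends. Two bonds form: C2-C5 and O3-C9. No bond is lost as drawn. C5-C9 drops to a single bond, and C2-N1 stands as a double bond in the product. At the transition state the reacting atoms form a ring of five atoms: C2, N1, O3, C9 and C5. I commit to that and move on.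

The product is `CC[C:2]1=[N:1][O:3][C@@H:9](SC)[CH2:5]1`. Its ring has five atoms, with the sulfur on C9 and the varied group on C2.

Where does the varied group sit relative to all this? It is bonded directly to C2, one of the two atoms of the chain that take a new bond. It stands outside the ring. From C2, O3 lies two bonds away through N1. So the group touches one forming bond directly and reaches the other only through the chain.

Now I sort the groups as drawn. Ethyl, isopropyl and cyclopropyl attach through a saturated carbon and hold only carbon and hydrogen. Vinyl attaches through a carbon of a double bond. Four members attach through a phenyl ring that bears a halogen, and their names give its ring position. Two attach through a carbon with no hydrogen on it: trifluoromethyl, `[O-:3][N+:1]#[C:2]C(F)(F)F`, and cyano, `N#C[C:2]#[N+:1][O-:3]`. Chloro, `[O-:3][N+:1]#[C:2]Cl`, puts a halogen straight on C2, with no carbon between. That makes eleven, and none is left over.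

Two questions are open. How high is the barrier for each group? And which other quantity moves along with it? I take them in that order.

An energy comes next, and I fix its terms: the level is ωB97M-V/def2-TZVP//B3LYP-D3(BJ)/def2-SVP in the gas phase and the energies are given in electronic energy, unless something else is named; a barrier is counted from the separated molecules.

I go through the groups in pairs, each group once. In the calculation, the barrier in electronic energy above the separated molecules at ωB97M-V/def2-TZVP//B3LYP-D3(BJ)/def2-SVP in the gas phase for the ethyl member, 11.3 kcal/mol, is higher than that for the cyano member, 9.3 kcal/mol. I set the next two side by side, and as computed, the barrier in electronic energy above the separated molecules at ωB97M-V/def2-TZVP//B3LYP-D3(BJ)/def2-SVP in the gas phase for the isopropyl member, 11.0 kcal/mol, and that for the cyclopropyl member, 10.6 kcal/mol, are about the same. Now a phenyl member beside vinyl: the barrier in electronic energy above the separated molecules at ωB97M-V/def2-TZVP//B3LYP-D3(BJ)/def2-SVP in the gas phase for the 3-fluorophenyl member, 10.8 kcal/mol, and that for the vinyl member, 10.4 kcal/mol, are about the same. I pair a phenyl member with a group from the carbon pair, and the computed result is that the barrier in electronic energy above the separated molecules at ωB97M-V/def2-TZVP//B3LYP-D3(BJ)/def2-SVP in the gas phase for the 2-fluorophenyl member, 11.4 kcal/mol, is higher than that for the trifluoromethyl member, 8.0 kcal/mol. The two chlorophenyl members stay, and here the barrier in electronic energy above the separated molecules at ωB97M-V/def2-TZVP//B3LYP-D3(BJ)/def2-SVP in the gas phase for the 3-chlorophenyl member, 10.8 kcal/mol, is lower than that for the 2-chlorophenyl member, 12.0 kcal/mol. One group is left, chloro. As computed, the lowest barrier in electronic energy above the separated molecules at ωB97M-V/def2-TZVP//B3LYP-D3(BJ)/def2-SVP in the gas phase in the series is 6.5 kcal/mol, for the chloro member. The eleven values cover a range of 5.5 kcal/mol between the lowest and the highest value of the barrier in electronic energy above the separated molecules at ωB97M-V/def2-TZVP//B3LYP-D3(BJ)/def2-SVP in the gas phase in the series.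

That settles the first question. For the second I go to the transition state itself, and I fix my terms for bonds and charges: by bond order is meant the Wiberg bond order in the IAO basis, by charge the IAO charge, at B3LYP-D3(BJ)/def2-SVP.

Where on its path does the reaction stand there? The transition state is early in all eleven members. How far have the forming bonds come? I sample two members with different atoms on C2. For the ethyl member, on average the two forming bonds stand at 25% of their change in bond order at the transition state of the ethyl member. For the chloro member, on average the two forming bonds stand at 19% of their change in bond order at the transition state of the chloro member. How evenly do the two new bonds change? I keep to two members again. The ethyl member has a synchronicity of 0.72 at the transition state of the ethyl member, and the trifluoromethyl member has a synchronicity of 0.65 at the transition state of the trifluoromethyl member.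

I want one quantity at a time, for all eleven, and I begin with a distance. O3-C9 is the bond that closes the ring at the sulfur-bearing carbon. I go through my groups in the order I sorted them. The three saturated carbon groups have O3-C9 measuring 2.53 Å at the transition state of the ethyl member, O3-C9 measuring 2.52 Å at the transition state of the isopropyl member and O3-C9 measuring 2.51 Å at the transition state of the cyclopropyl member. Vinyl has O3-C9 measuring 2.54 Å at the transition state of the vinyl member. The fluorophenyl pair has O3-C9 measuring 2.53 Å at the transition state of the 3-fluorophenyl member and O3-C9 measuring 2.50 Å at the transition state of the 2-fluorophenyl member. The chlorophenyl pair has O3-C9 measuring 2.53 Å at the transition state of the 3-chlorophenyl member and O3-C9 measuring 2.48 Å at the transition state of the 2-chlorophenyl member. The last three groups have O3-C9 measuring 2.77 Å at the transition state of the trifluoromethyl member, O3-C9 measuring 2.64 Å at the transition state of the cyano member and O3-C9 measuring 2.67 Å at the transition state of the chloro member.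

Does the O3-C9 distance go along with the barrier here?

Among the eleven members, in twenty-eight of the twenty-nine pairs that differ in both, the lower barrier in electronic energy above the separated molecules at ωB97M-V/def2-TZVP//B3LYP-D3(BJ)/def2-SVP in the gas phase goes with the longer O3-C9 distance at the transition state, in the other one with the shorter; in two further pairs the barrier differs though that distance does not.

Now I turn to a charge, and I pick the atom that carries the varied group. That atom is C2, and it takes a new bond to C5. For this atom the optimised structures line up the members: in rising order of the charge on C2 at the transition state: the chloro member, -0.06 e, and the trifluoromethyl member, -0.05 e, about the same; the cyano member, -0.01 e; the 2-chlorophenyl member, 0.03 e, and the 2-fluorophenyl member, 0.03 e, and the 3-chlorophenyl member, 0.03 e, and the 3-fluorophenyl member, 0.03 e, and the cyclopropyl member, 0.03 e, and the isopropyl member, 0.03 e, and the ethyl member, 0.04 e, and the vinyl member, 0.04 e, about the same.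

Does the charge on C2 go along with the barrier here?

Among the eleven members, in every pair that differs in both, the lower barrier in electronic energy above the separated molecules at ωB97M-V/def2-TZVP//B3LYP-D3(BJ)/def2-SVP in the gas phase goes with the more negative charge on C2 at the transition state; in five further pairs the barrier differs though that charge does not.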